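In `FC(F)(F)[C:7]([CH:5]=[CH2:2])=[CH2:3].Brc1ccc(C[CH:8]=[O:1])cc1>>FC(F)(F)[C:7]1=[CH:5][CH2:2][O:1][C@H:8](Cc2ccc(Br)cc2)[CH2:3]1`, the diene carbon C7 bears the trifluoromethyl group and is bonded directly to the methylene end C3, while C5, which bears one hydrogen, stands between C7 and the other methylene end, C2. In the second molecule, the aldehyde carbon C8 bears one hydrogen and a methylene group that links it to a para-bromophenyl ring, and O1 is the carbonyl oxygen. The reacting atoms at the two ends of the diene are therefore C3 and C2, and those of the carbonyl group are C8 and O1. Two bonds form: C3-C8 and C2-O1. C8-O1 drops to a single bond, C3-C7 and C5-C2 each drop to a single bond, and C7-C5 rises to a double bond. The product as drawn has a six-membered ring holding O1, with C8 between O1 and C3, and the trifluoromethyl group stays on C7.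

As drawn, from left to right, this step is a hetero-Diels-Alder reaction of a diene with a heterodienophile.

The saddle point and the minima on both sides were optimised at B3LYP-D3(BJ)/def2-SVP, and each other level named below is a single point on those geometries. The saddle point is exo, and there the reacting atoms form a ring of six atoms. What stays open is a matter of numbers: how high is the barrier to this saddle point, how far does that value differ from one level to another, and how far does the reaction energy differ? For what comes next, here the level is B3LYP-D3(BJ)/def2-SVP in the gas phase, energies are told in electronic energy and a barrier is measured from the separated molecules, save where something else is named.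

Two of the other levels keep the functional of the optimisation and change the basis set. For the first of them, in electronic energy in the gas phase, the change from B3LYP-D3(BJ)/def2-SVP to B3LYP-D3(BJ)/6-31G(d)//B3LYP-D3(BJ)/def2-SVP moves the barrier, counted from the separated molecules, by 1.0 kcal/mol: the two values count as about the same. For the second, in electronic energy in the gas phase, the change from B3LYP-D3(BJ)/def2-SVP to B3LYP-D3(BJ)/def2-TZVP//B3LYP-D3(BJ)/def2-SVP raises the barrier, counted from the separated molecules, by 4.1 kcal/mol. Three further levels bring in another functional, two of them on another basis set as well. Taking these in turn, in electronic energy in the gas phase, the change from B3LYP-D3(BJ)/def2-SVP to M06-2X/6-31G(d)//B3LYP-D3(BJ)/def2-SVP raises the barrier, counted from the separated molecules, by 2.9 kcal/mol. Next, in electronic energy in the gas phase, the change from B3LYP-D3(BJ)/def2-SVP to PBE0-D3(BJ)/def2-TZVP//B3LYP-D3(BJ)/def2-SVP raises the barrier, counted from the separated molecules, by 1.2 kcal/mol. Last, in electronic energy in the gas phase, the change from B3LYP-D3(BJ)/def2-SVP to ωB97X-D/def2-SVP//B3LYP-D3(BJ)/def2-SVP raises the barrier, counted from the separated molecules, by 3.6 kcal/mol.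

How high, then, does the barrier stand at each level? In the calculation, the barrier in electronic energy above the separated molecules in the gas phase, always with the saddle point and the minima on both sides as optimised at B3LYP-D3(BJ)/def2-SVP, comes to 17.1 kcal/mol at B3LYP-D3(BJ)/def2-SVP, 16.1 kcal/mol at B3LYP-D3(BJ)/6-31G(d), 21.2 kcal/mol at B3LYP-D3(BJ)/def2-TZVP, 20.0 kcal/mol at M06-2X/6-31G(d), 18.3 kcal/mol at PBE0-D3(BJ)/def2-TZVP and 20.7 kcal/mol at ωB97X-D/def2-SVP.

The step as drawn also has a reaction energy at each of these levels. The calculation arrives first at a reaction energy that comes to -32.3 kcal/mol in electronic energy between the separate, relaxed molecules of the two sides at B3LYP-D3(BJ)/def2-SVP in the gas phase. Then come a reaction energy that comes to -32.0 kcal/mol in electronic energy between the separate, relaxed molecules of the two sides at B3LYP-D3(BJ)/6-31G(d)//B3LYP-D3(BJ)/def2-SVP in the gas phase and a reaction energy that comes to -25.3 kcal/mol in electronic energy between the separate, relaxed molecules of the two sides at B3LYP-D3(BJ)/def2-TZVP//B3LYP-D3(BJ)/def2-SVP in the gas phase. Next stands a reaction energy that comes to -37.5 kcal/mol in electronic energy between the separate, relaxed molecules of the two sides at M06-2X/6-31G(d)//B3LYP-D3(BJ)/def2-SVP in the gas phase, and beside it a reaction energy that comes to -35.5 kcal/mol in electronic energy between the separate, relaxed molecules of the two sides at PBE0-D3(BJ)/def2-TZVP//B3LYP-D3(BJ)/def2-SVP in the gas phase. The series closes with a reaction energy that comes to -38.0 kcal/mol in electronic energy between the separate, relaxed molecules of the two sides at ωB97X-D/def2-SVP//B3LYP-D3(BJ)/def2-SVP in the gas phase.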